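In the reaction `C[c:4]1[n:3][n:1][n:2](-c2cccc(-c3ccco3)c2)[n:6]1>>C[C:4]#[N+:6][N-:2]c1cccc(-c2ccco2)c1.[N:3]#[N:1]`, the ring carbon C4 bears a methyl group and the ring nitrogen N2 bears a phenyl ring, which in turn carries a furan ring at its meta position, joined through the furan carbon next to oxygen. As drawn, from left to right, this step is a loss of dinitrogen from a 2,5-disubstituted tetrazole to a nitrile imine.

The five-membered ring of the reactant holds one carbon and four nitrogens, and its atoms run C4, N3, N1, N2, N6 and back to C4. N3, N1 and N6 carry no substituent. The two substituted ring atoms, C4 and N2, are therefore linked on one side through N6 alone and on the other side through the pair N3 and N1. The methyl group, the phenyl ring and the furan ring are drawn alike on both sides of the arrow, and none of their bonds stands among the bonds that change.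

Two ring bonds break in this step: C4-N3 and N2-N1. These two breaks divide the ring into a two-atom fragment, N3 and N1, and a three-atom chain, C4, N6 and N2. No bond forms between atoms that were apart in the reactant. In the dinitrogen `[N:3]#[N:1]`, N1-N3 is drawn as a triple bond. In the open-chain product `C[C:4]#[N+:6][N-:2]c1cccc(-c2ccco2)c1`, C4-N6 is drawn as a triple bond, with C4 holding the methyl group. N6 bears a formal positive charge, and N2 bears a formal negative charge along with the aryl group.

Electronic energies in the gas phase, barriers from the minimum at the reactant end of the path; both levels on geometries from B3LYP-D3(BJ)/def2-SVP. This step's barrier is 39.4 kcal/mol at B3LYP-D3(BJ)/def2-SVP and 36.1 kcal/mol at B3LYP-D3(BJ)/def2-TZVP: it moves by -3.3 kcal/mol. The 40 steps of its class computed alike show -3.4 kcal/mol in the median for that change, eight of ten between -3.6 kcal/mol and -3.3 kcal/mol: this step lies at the upper edge of that span. A next step of this class computed alike: its barrier at B3LYP-D3(BJ)/def2-SVP plus the class's median, give or take 0.2 kcal/mol, is what to expect at B3LYP-D3(BJ)/def2-TZVP: it held in eight of ten or more of these steps. Tried on this step: 36.0 kcal/mol expected, 36.1 kcal/mol found at B3LYP-D3(BJ)/def2-TZVP: off by 0.1 kcal/mol, inside the allowance.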